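`O=[N+]([O-])c1ccc([C:7]#[N+:6][O-:3])cc1.Cl[CH:5]=[CH2:9]`

Look at five atoms, C7, N6, O3, C5 and C9: at the saddle point of this step they form a ring of five atoms, and the bonds that change lie in it. Here is the reaction as drawn: `O=[N+]([O-])c1ccc([C:7]#[N+:6][O-:3])cc1.Cl[CH:5]=[CH2:9]>>O=[N+]([O-])c1ccc([C:7]2=[N:6][O:3][C@@H:5](Cl)[CH2:9]2)cc1`

What do you have on the left? C7 is triply bonded to N6, and N6 carries O3, with a formal plus charge on N6 and a formal minus charge on O3. C7 also holds a benzene ring with a nitro group in the opposite position. The partner has two alkene carbons: C5 bears the chlorine, and C9 is the methylene end. What must happen to reach the right side? Two bonds form, C7-C9 and O3-C5. C9-C5 drops to a single bond, and C7-N6 stands as a double bond in the product. As drawn, from left to right, this step is a 1,3-dipolar cycloaddition of a nitrile oxide to an alkene.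

Where do the structures come from? The saddle point and the minima on both sides were optimised at B3LYP-D3(BJ)/def2-SVP, and every other level you meet here is a single point on those geometries. That leaves two open questions. How high is the barrier at each level? And what reaction energy does each level give?

The setting, unless another is named: electronic energy, B3LYP-D3(BJ)/def2-SVP, the gas phase, with a barrier measured from the separated molecules. On that footing, the step has a barrier of 8.8 kcal/mol at B3LYP-D3(BJ)/def2-SVP in the gas phase, in electronic energy, above the separated molecules. Now keep the structures and take the first single point: the calculation has a barrier of 13.7 kcal/mol at B3LYP/6-31G(d)//B3LYP-D3(BJ)/def2-SVP in the gas phase, in electronic energy, above the separated molecules. The next single point gives a barrier of 15.1 kcal/mol at B3LYP/def2-SVP//B3LYP-D3(BJ)/def2-SVP in the gas phase, in electronic energy, above the separated molecules. Turn to another name, and you read a barrier of 12.8 kcal/mol at M06-2X/6-31G(d)//B3LYP-D3(BJ)/def2-SVP in the gas phase, in electronic energy, above the separated molecules. The saddle point then carries a barrier of 13.8 kcal/mol at ωB97M-V/def2-TZVP//B3LYP-D3(BJ)/def2-SVP in the gas phase, in electronic energy, above the separated molecules. The final single point yields a barrier of 15.4 kcal/mol at ωB97X-D/def2-TZVP//B3LYP-D3(BJ)/def2-SVP in the gas phase, in electronic energy, above the separated molecules.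

What about the product end of the path? Begin with a reaction energy of -47.0 kcal/mol at B3LYP-D3(BJ)/def2-SVP in the gas phase, in electronic energy, between the separate, relaxed molecules of the two sides. The next two entries are a reaction energy of -44.9 kcal/mol at B3LYP/6-31G(d)//B3LYP-D3(BJ)/def2-SVP in the gas phase, in electronic energy, between the separate, relaxed molecules of the two sides and a reaction energy of -40.8 kcal/mol at B3LYP/def2-SVP//B3LYP-D3(BJ)/def2-SVP in the gas phase, in electronic energy, between the separate, relaxed molecules of the two sides. After those you have a reaction energy of -56.9 kcal/mol at M06-2X/6-31G(d)//B3LYP-D3(BJ)/def2-SVP in the gas phase, in electronic energy, between the separate, relaxed molecules of the two sides. The remaining two are a reaction energy of -53.8 kcal/mol at ωB97M-V/def2-TZVP//B3LYP-D3(BJ)/def2-SVP in the gas phase, in electronic energy, between the separate, relaxed molecules of the two sides and a reaction energy of -49.1 kcal/mol at ωB97X-D/def2-TZVP//B3LYP-D3(BJ)/def2-SVP in the gas phase, in electronic energy, between the separate, relaxed molecules of the two sides.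

How far does each single-point barrier lie from the one on the optimisation's own level? Go through them in the same order as you did before. To start, from B3LYP-D3(BJ)/def2-SVP to B3LYP/6-31G(d)//B3LYP-D3(BJ)/def2-SVP the barrier, counted from the separated molecules, rises by 4.9 kcal/mol; both barriers are in electronic energy in the gas phase. Next in line, from B3LYP-D3(BJ)/def2-SVP to B3LYP/def2-SVP//B3LYP-D3(BJ)/def2-SVP the barrier, counted from the separated molecules, rises by 6.3 kcal/mol; both barriers are in electronic energy in the gas phase. Then comes the third comparison: from B3LYP-D3(BJ)/def2-SVP to M06-2X/6-31G(d)//B3LYP-D3(BJ)/def2-SVP the barrier, counted from the separated molecules, rises by 4.0 kcal/mol; both barriers are in electronic energy in the gas phase. For the fourth, from B3LYP-D3(BJ)/def2-SVP to ωB97M-V/def2-TZVP//B3LYP-D3(BJ)/def2-SVP the barrier, counted from the separated molecules, rises by 5.0 kcal/mol; both barriers are in electronic energy in the gas phase. Finally, from B3LYP-D3(BJ)/def2-SVP to ωB97X-D/def2-TZVP//B3LYP-D3(BJ)/def2-SVP the barrier, counted from the separated molecules, rises by 6.6 kcal/mol; both barriers are in electronic energy in the gas phase.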